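At the reactant end of the path, before any bond has started to change, a single neutral molecule stands alone: `O=[C:5]1[CH2:1][C:2](c2ccccn2)=[C:3](Cl)[CH2:4][O:8]1`. The step as drawn, with labels on the reacting atoms, runs `O=[C:5]1[CH2:1][C:2](c2ccccn2)=[C:3](Cl)[CH2:4][O:8]1>>O=[C:5]=[O:8].Cl[C:3]([C:2](c1ccccn1)=[CH2:1])=[CH2:4]`. As drawn, from left to right, this step is a retro-hetero-Diels-Alder loss of carbon dioxide from a 3,6-dihydro-2-pyranone to a diene.

Going round the drawn ring, one meets six atoms: C5, C1, C2, C3, C4 and O8. C5 is the carbonyl carbon of a cyclic ester. It holds an unlabelled oxygen by a double bond outside the ring, and it is joined within the ring to the ring oxygen O8 and to the methylene carbon C1. C1 is bonded to C2, and C2 and C3 share the one carbon-carbon double bond of the ring. C4, another methylene carbon, links C3 to O8 and so closes the ring.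

The groups at these atoms are few. C2 bears a pyridine ring, attached through the ring carbon next to the pyridine nitrogen. C3 bears a chlorine atom. C1 and C4 each carry two hydrogens, and O8 carries no group of its own. Each of the two methylene carbons thus stands next to a substituted alkene carbon: C1 next to the carbon with the pyridine ring, C4 next to the carbon with the chlorine.

Two ring bonds break in this step: C1-C5, a carbon-carbon bond, and C4-O8, a carbon-oxygen bond. Each has one end at a methylene carbon and the other in the ester unit. As drawn, no new bond forms between atoms that were apart, and one molecule becomes two. C5 and O8 depart with the unlabelled oxygen as carbon dioxide, `O=[C:5]=[O:8]`, and O8-C5 rises to a double bond. The four carbons that remain make up the diene `[CH2:4]=[C:3](Cl)[C:2](=[CH2:1])c1ccccn1`. In it, C1-C2 rises to a double bond, C3-C4 rises to a double bond, and C2-C3 drops to a single bond. The pyridine ring stays on C2 and the chlorine stays on C3, so both groups sit on the inner carbons of the diene, with C1 and C4 as its methylene ends.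

Energies are electronic, at B3LYP-D3(BJ)/def2-SVP in the gas phase, counted from the minimum at the reactant end of the path; how far a bond has come means the share made of its change in Wiberg bond order between the path's two ends. 39.2 kcal/mol is the barrier, -2.9 kcal/mol the reaction energy. The saddle point has C1-C5 at 1.73 Å (bond order 0.65) and C4-O8 at 2.22 Å (bond order 0.27). At the saddle point the two breaking bonds have come 52% of their way on the mean; its class, 409 steps computed alike, has a median of 53%, with eight of ten from 50% to 56%: this step lies inside that span. Cut in two at their median reaction energy, -0.4 kcal/mol, these steps stand so: the half with the lower reaction energies has its saddle points at a median of 53%, the other half at 54%: within a point of each other: in this class the two halves do not part; this step is of the half with the lower reaction energies. Over 87 classes computed alike the classes' saddle points lie at a median of 27% in the most downhill third of the classes, by their median reaction energies (-107.9 kcal/mol to -31.5 kcal/mol), of 39% in the middle third and of 51% in the third at the uphill end (-9.5 kcal/mol to +39.7 kcal/mol); this step's class, at -0.4 kcal/mol, stands in the last third; for related steps textbooks know this direction, the more downhill the earlier the saddle point, as the Hammond postulate. Over the steps of this step's class the bond in C1-C5's place is the further along at the saddle point in 0 of every 100, the one in C4-O8's place in 100; in 0 the two are level or no call can be made; in this step C4-O8 is the further along. Eight of ten or more of the steps of this step's class keep within 3 points of its median; allow for as much on a next step of the class.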